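A dimethylamino group on a methylene carbon, and on the carbon next to it a cyano group: that is what you read off the reaction as drawn, `C[N:9](C)[CH2:1][C@:3](C)(N)[C:6]#N>>C[C:3](N)=[CH2:1].C[N:9](C)[C:6]#N`. A class here gathers steps in which the same bonds change; in this step a carbon-nitrogen bond forms, a carbon-carbon bond breaks, a carbon-nitrogen bond breaks and a carbon-carbon single bond becomes a double bond; its fellow members are steps that start from one molecule, from two public data sets, recomputed here. The sorting looks at the changing bonds and at which of them share an atom, at nothing beyond in the molecule; the members hold up to 10 non-hydrogen atoms. What exactly do you have in the reactant? You have one open-chain molecule. N9 bears two methyl groups and is bonded to the methylene carbon C1. C1 is bonded to C3, the stereocentre as drawn, and C3 bears a methyl group, an amino group and the cyano carbon C6. Which bonds are lost? Two of them: C3-C6 breaks, and C1-N9 breaks. Which partner does the cyano carbon take? It takes N9: N9-C6 forms, giving `C[N:9](C)[C:6]#N`, in which N9 bears its two methyl groups and C6. What is new in the other product? C3-C1 rises to a double bond in the enamine `[CH2:1]=[C:3](C)N`, in which C1 is a methylene end and C3 bears the methyl and amino groups. And at the saddle point? There the reacting atoms N9, C1, C3 and C6 form a ring of four atoms. The two barriers told here count from the minimum at the reactant end of the path; in this class one molecule passes through the saddle point; all at B3LYP-D3(BJ)/def2-SVP in the gas phase, the geometries and harmonic frequencies too. The energy that vibrations keep at absolute zero, the zero-point energy, differs between starting point and saddle point: that difference is added to the electronic barrier. -2.5 kcal/mol: that is the correction of this step, whose barrier is 71.1 kcal/mol in electronic energy and 68.6 kcal/mol with zero-point energy. -2.6 kcal/mol is the median correction over 387 of the class's steps, and -3.4 kcal/mol to -1.6 kcal/mol holds four in five of them; the step told here lies inside that range. With 2.6 kcal/mol taken off, the electronic barrier met the barrier with zero-point energy within 1.0 kcal/mol in at least four of five counted steps; the same serves for a further step of the class. What the median correction gives here, 68.5 kcal/mol, misses the computed 68.6 kcal/mol by 0.1 kcal/mol: inside the margin.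

How often such an estimate holds was counted on some computed cases of the class; for further cases it may hold less often.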